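Start with the groups on the reacting atoms, and read them straight off the drawing: `[BH3-:1][NH3+:9].COc1ccc(C[CH:3]=[O:4])cc1>>[BH2:1][NH2:9].COc1ccc(C[CH2:3][OH:4])cc1`. As drawn, from left to right, this step is a transfer of two hydrogens from an amine borane to a carbonyl group.

What sits on the left-hand molecule? Boron B1 carries three hydrogens, H1 among them, and a bond to nitrogen N9. N9 carries three hydrogens of its own, H9 among them. As drawn, B1 bears a formal negative charge and N9 a formal positive one.

And the second molecule? It is an aldehyde. Its carbonyl carbon C3 bears one hydrogen and a methylene group, and that methylene links C3 to a benzene ring. The ring has a methoxy group on the carbon opposite the methylene. O4, the carbonyl oxygen, has no hydrogen and is bonded to C3 alone.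

Which bonds must change? Take each moving hydrogen by its label. H1 starts on boron: B1-H1 breaks and H1-C3 forms. H9 starts on nitrogen: H9-N9 breaks and H9-O4 forms. That makes two bonds that form and two that break, and in the same step C3-O4 drops to a single bond.

What is new in the products? C3 now bears two hydrogens, and O4 bears a hydrogen of its own, as the hydroxyl group of an alcohol; the methylene and the ring are untouched. On the other side, B1 and N9 are still bonded to each other, each with two hydrogens, and neither carries a formal charge.

On geometries from B3LYP-D3(BJ)/def2-SVP throughout: electronic energies in the gas phase, with barriers from the complex of the two partners. The barriers here count from the complex to which the two molecules first bind: at B3LYP-D3(BJ)/def2-SVP it lies 15.3 kcal/mol below them, and from them the barrier would read -5.3 kcal/mol, a negative number. Keep basis-set superposition in mind: with a double-zeta basis, partners that sit close use each other's basis functions, so the complex and the saddle point both come out a few kcal/mol too low relative to the separated molecules. This step's barrier is 10.0 kcal/mol at B3LYP-D3(BJ)/def2-SVP and 11.7 kcal/mol at B3LYP-D3(BJ)/def2-TZVP: it moves by +1.7 kcal/mol. Eight of ten of the 155 steps of its class computed alike show a move between +0.7 kcal/mol and +1.9 kcal/mol, with a median of +1.4 kcal/mol: this step lies inside that span. For a next step of this class computed alike: add the class's median to the barrier at B3LYP-D3(BJ)/def2-SVP and allow for 0.7 kcal/mol: in eight of ten or more of these steps the sum lay that near the barrier at B3LYP-D3(BJ)/def2-TZVP. For this step the sum is 11.4 kcal/mol and the barrier at B3LYP-D3(BJ)/def2-TZVP 11.7 kcal/mol: 0.3 kcal/mol apart, within the allowance; with nothing added the two barriers lie 1.7 kcal/mol apart; this step is one of the 155 steps counted.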